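A: The forecaster thought of the short tether before anything else.

B: Show me the step.

A: As drawn: `c1cc([C:1](COC/[CH:8]=[CH:2]/[CH:3]=[CH2:4])=[CH2:6])co1>>c1cc([C@:1]23COC[C@H:8]2[CH:2]=[CH:3][CH2:4][CH2:6]3)co1`. As drawn, from left to right, this step is an intramolecular Diels-Alder reaction.

B: Read the structures off for me.

A: The reactant has a furan ring on C1, and C1 is double-bonded to the methylene carbon C6. A chain of methylene, oxygen and methylene links C1 to C8. C8 starts a diene that runs through C2 and C3 to the methylene end C4.

B: What has to change?

A: Two bonds form, C4-C6 and C8-C1. C3-C2 rises to a double bond, while C4-C3, C2-C8 and C6-C1 each drop to a single bond.

B: And the rings?

A: The product has a six-membered carbon ring fused to a five-membered ring that holds the oxygen. The ring fusion at the transition state is cis.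

B: What did the forecaster make of the two new bonds?

A: C8-C1 should stay long at the transition state, since it would join the two substituted carbons. The short tether should hold that bond back as well. C4-C6 should come closer, since it would join the two unsubstituted methylene ends. Those ends should approach freely.

B: And the height of the barrier?

A: The forecaster argued that the tether would bring no electronic activation. It reasoned that diene and alkene would both have to distort. So it expected a barrier above that of an activated case.

B: What about the look of the transition state?

A: The forecaster concluded that one bond running on and the other hanging back would put the transition state at the centre of the path, midway between reactant and product.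

B: Then on to the calculation. What kind of path does it find?

A: The path has a single stage.

B: How high is the climb?

A: What follows is electronic energy at ωB97X-D/def2-SVP on geometries from B3LYP-D3(BJ)/def2-SVP in the gas phase wherever nothing else is named, with each barrier counted from the reactant at its lowest located minimum. The calculation gives a 23.1 kcal/mol barrier in electronic energy above the reactant at its lowest located minimum at ωB97X-D/def2-SVP//B3LYP-D3(BJ)/def2-SVP in the gas phase. The blind forecast of 27.0 kcal/mol for the barrier in electronic energy above the reactant at its lowest located minimum at ωB97X-D/def2-SVP//B3LYP-D3(BJ)/def2-SVP in the gas phase was 3.9 kcal/mol too high.

B: And the step as a whole?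

A: It comes with a -42.8 kcal/mol reaction energy in electronic energy between the separate, relaxed molecules of the two sides at ωB97X-D/def2-SVP//B3LYP-D3(BJ)/def2-SVP in the gas phase.

B: Now the two new bonds at the saddle point.

A: The optimised structure has a C4-C6 distance of 2.12 Å at the transition state. The forecast of 2.15 Å for C4-C6 was 0.03 Å too long, which counts as a hit. The second new bond appears as a C8-C1 distance of 2.41 Å. The forecast of 2.60 Å for C8-C1 was 0.19 Å too long.

B: Where do the two distances end up?

A: The path closes with a C4-C6 distance of 1.53 Å at the product end of the path and a C8-C1 distance of 1.55 Å.

B: How far have the bonds come at the saddle point?

A: Bond orders are Wiberg bond orders in the IAO basis and charges are IAO charges, at B3LYP-D3(BJ)/def2-SVP. The saddle point has C4-C6 with a bond order of 0.45 at the transition state and C8-C1 with a bond order of 0.25. C4-C6 stands at 45% of its change in bond order, and C8-C1 stands at 26% of its change in bond order. At the transition state, C4-C6 is further along than C8-C1.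

B: And the bonds of the diene and the alkene?

A: Along the diene chain the saddle point shows C3-C2 with a bond order of 1.37 at the transition state, C4-C3 with a bond order of 1.45 and C2-C8 with a bond order of 1.53. The alkene bond appears as C6-C1 with a bond order of 1.44.

B: What motion carries the molecule across the saddle point?

A: The structure has a single imaginary frequency of 447i cm-1. C4-C6 makes up 72% of the stretching of the two forming bonds in the imaginary mode, and C8-C1 makes up 28% of the stretching of the two forming bonds in the imaginary mode.

B: Where on the path does all of this stand?

A: The two forming bonds have made 35% of their change in bond order on average at the transition state. The blind forecast that the transition state would be central does not hold: the transition state is early.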